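`C[C:6]1=[C:8](F)[CH2:7][S:4](=O)(=O)[CH2:9]1>>C[C:6]([C:8](F)=[CH2:7])=[CH2:9].O=[S:4]=O`

`CC(C)O[C:8]1=[C:6](C)[CH2:9][S:4](=O)(=O)[CH2:7]1>>CC(C)O[C:8]([C:6](C)=[CH2:9])=[CH2:7].O=[S:4]=O`

One class holds both reactions shown: taken from left to right as drawn, either one is a cheletropic loss of sulfur dioxide from a 3-sulfolene to a diene.

The single change between the two structures is the group on C8: a fluorine atom in the fluoro member, an isopropoxy group bound through its oxygen in the isopropoxy member. The left-hand side of each reaction is one molecule built on a five-membered ring. That ring consists of S4, which carries two oxygen atoms, the methylene carbons C7 and C9 bonded to it, and C6 and C8, joined by a double bond; C6 bears a methyl group. The right-hand side of each reaction is two molecules: sulfur dioxide, which is S4 with its oxygen atoms, and an open-chain diene with the carbon sequence C7, C8, C6, C9. The bonds that differ between the two sides are the same in both members. C7-S4 and C9-S4 are gone. C7-C8 and C6-C9 are single bonds on the left-hand side and double bonds on the right-hand side, while C8-C6 is a double bond on the left-hand side and a single bond on the right-hand side. The changed group sits directly on C8, an atom whose bonds change, on both sides. Its neighbour C7 is the carbon bonded to S4 on the left-hand side; on the right-hand side C8 is an inner carbon of the diene.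

The same structures, those optimised at B3LYP-D3(BJ)/def2-SVP, are used at both levels; gas phase and electronic energy are common to the four reaction energies; both reaction energies are defined alike: the difference between the separate, relaxed molecules of the two sides, with the left-hand side subtracted; reaction energies are ranked with their signs, the more negative being the lower, and not ranked at 1.0 kcal/mol or less apart.

The reaction energies at B3LYP-D3(BJ)/def2-SVP are 5.1 kcal/mol (the fluoro member) and 8.2 kcal/mol (the isopropoxy member); the fluoro member's reaction energy is the lower of the two, by 3.1 kcal/mol.

Taken at ωB97M-V/def2-TZVP, the reaction energy is 15.1 kcal/mol in the fluoro member's case and 16.9 kcal/mol in the isopropoxy member's; the fluoro member's reaction energy is the lower of the two, by 1.8 kcal/mol.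

The isopropoxy member's reaction energy less the fluoro member's equals the energy of an exchange on paper, in which the isopropoxy member's reaction runs forwards and the fluoro member's backwards.

The fluoro member's reaction energy shifts by +10.0 kcal/mol between B3LYP-D3(BJ)/def2-SVP and ωB97M-V/def2-TZVP; the isopropoxy member's shifts by +8.7 kcal/mol: the difference goes from +3.1 kcal/mol to +1.8 kcal/mol, a change of 1.3 kcal/mol.

In this class, where 397 pairs of 293 reactions are counted, 0.7 kcal/mol is the median size of a difference's change, 9.1 kcal/mol that of a reaction energy's shift; in eight pairs out of ten the change is 1.5 kcal/mol or less; a lower member is named at B3LYP-D3(BJ)/def2-SVP in 300 pairs; at ωB97M-V/def2-TZVP that member stays lower in 269, gives way in none, and the call is too close in 31; this pair is part of that count.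

Looking ahead to the next pair of this class, the difference at B3LYP-D3(BJ)/def2-SVP serves as the estimate at ωB97M-V/def2-TZVP, to within 1.5 kcal/mol eight times out of ten; in 269 of the 300 ranked pairs the lower member stays the same; single reaction energies are shifted at least twice as much, 9.1 kcal/mol against 0.7 kcal/mol in the median; the counts compare one setting with the other and give no verdict on either level.

In this pair the difference changes by 1.3 kcal/mol, within the rule's 1.5 kcal/mol; at B3LYP-D3(BJ)/def2-SVP as at ωB97M-V/def2-TZVP, the lower reaction energy belongs to the fluoro member.

How often such an estimate holds was counted on some computed cases of the class; for further cases it may hold less often.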